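Bonds to make and break in `Cc1cc(-c2ccc(Cl)cc2)c[n:1][c:7]1[N:2]=[N+:6]=[N-:9]>>Cc1cc(-c2ccc(Cl)cc2)c[n:1]2[c:7]1[n:2][n:6][n:9]2`: N1-N9 forms, and the drawing shows nothing that breaks. N1 is the ring nitrogen of the six-membered ring. N9 is the terminal nitrogen of the chain N2, N6, N9, which is attached to C7. C7 is bonded to N1, so closing N1-N9 makes a ring out of N1, C7, N2, N6 and N9. C7-N2 gains double-bond character. The methyl group stands on the ring carbon next to C7, and the chlorophenyl group stands on another carbon of the same ring. Neither group takes part in the drawn change.

The step drawn here, read from left to right, is an azide-tetrazole ring closure.

The product has a five-membered ring fused to the six-membered one, and the two formal charges of the azide chain are gone.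

Open questions for later me: how high is the saddle point between these two structures? Where does the product lie against the reactant? How far do those two numbers differ from one level to another, and does the sign of the reaction energy stay the same at each?

The saddle point and the minima on both sides were optimised at B3LYP-D3(BJ)/def2-SVP; every other level here is a single point on those structures. Here the level is B3LYP-D3(BJ)/def2-SVP in the gas phase, energies are told in electronic energy and a barrier is measured from the reactant at its lowest located minimum, save where something else is named.

For the closure of N1-N9, the calculation finds a barrier of 20.0 kcal/mol at B3LYP-D3(BJ)/def2-SVP in the gas phase, in electronic energy, above the reactant at its lowest located minimum. The step as a whole comes with a reaction energy of 0.8 kcal/mol at B3LYP-D3(BJ)/def2-SVP in the gas phase, in electronic energy, between the reactant and the product, each at its lowest located minimum.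

Next, the basis set changes and the functional stays. That single point gives a barrier of 17.4 kcal/mol at B3LYP-D3(BJ)/6-31G(d)//B3LYP-D3(BJ)/def2-SVP in the gas phase, in electronic energy, above the reactant at its lowest located minimum. For the whole step it has a reaction energy of -2.6 kcal/mol at B3LYP-D3(BJ)/6-31G(d)//B3LYP-D3(BJ)/def2-SVP in the gas phase, in electronic energy, between the reactant and the product, each at its lowest located minimum. Going from B3LYP-D3(BJ)/def2-SVP to B3LYP-D3(BJ)/6-31G(d)//B3LYP-D3(BJ)/def2-SVP, in electronic energy in the gas phase, lowers the barrier, counted from the reactant at its lowest located minimum, by 2.6 kcal/mol.

One more level keeps that basis set and swaps the functional. This single point carries a barrier of 20.8 kcal/mol at M06-2X/6-31G(d)//B3LYP-D3(BJ)/def2-SVP in the gas phase, in electronic energy, above the reactant at its lowest located minimum. The step as a whole stands at a reaction energy of -5.4 kcal/mol at M06-2X/6-31G(d)//B3LYP-D3(BJ)/def2-SVP in the gas phase, in electronic energy, between the reactant and the product, each at its lowest located minimum. Going from B3LYP-D3(BJ)/def2-SVP to M06-2X/6-31G(d)//B3LYP-D3(BJ)/def2-SVP, in electronic energy in the gas phase, moves the barrier, counted from the reactant at its lowest located minimum, by 0.8 kcal/mol: the two values count as about the same.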